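`C1(C)(C)c2c([cH:4][c:5](-[c:9]3[c:7]([OH:1])cc4c(cc(C(O)=O)c(=O)o4)[cH:2]3)[c:6]([CH3:3])c2)C(C)(C)CC1`

The bond C5-C9 moves here, and I fix my eye on it first. `C1(C)(C)c2c([cH:4][c:5](-[c:9]3[c:7]([OH:1])cc4c(cc(C(O)=O)c(=O)o4)[cH:2]3)[c:6]([CH3:3])c2)C(C)(C)CC1` One end sits on a benzene ring fused to a saturated ring with geminal methyl groups. The other end sits on the benzene ring of a coumarin that carries a carboxylic acid. No bond forms or breaks, and start and end are drawn alike. I spin one ring against the other. The motion is a turn about the bond linking two aromatic rings, by way of the flat form. I read the drawing atom by atom. Next to the axis, C7 bears a hydroxy group, C2 bears a hydrogen, C6 bears a methyl group and C4 bears a hydrogen. Going through the plane brings C6 past C2 and C4 past C7. I want numbers for this path. The energies and geometries were computed with the neural network potential OrbMol v2.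

The forecaster saw that each ring carried a single ortho group, and took this passage as the favourable one, with each bulky group meeting a hydrogen rather than the other bulky group. It charged the main cost to the methyl on C6 squeezing past the hydrogen on C2, and added a smaller cost for the hydroxyl on C7 passing the hydrogen on C4, as that group was smaller and could point its hydrogen away. Both contacts pulled on the same central bond, it reasoned, which forced the ring angles to splay and the bond to stretch for a little extra. It saw no strong buttressing, as each ortho group had a ring hydrogen as its other neighbour and the rings could bend fairly freely. It also gave the start a weak attraction between the hydroxyl hydrogen and the face of the other ring, and the loss of that attraction added a little to the barrier. The methyl, it noted, could rotate to soften its contact. Adding these up, it arrived at its figure for the barrier and a starting twist well away from the plane.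

The potential mimics ωB97M-V/def2-TZVPD. I open the calculated path now. Barriers count from the starting minimum, as gas-phase electronic energy. I find a barrier of 12.0 kcal/mol. One starting conformer stands behind the barrier. The end lies at 0.0 kcal/mol against the start, which counts as level. I follow the geometry along the path. The twist of one ring against the other goes from about 65° in the first minimum to 0° in the transition structure and to about 65° in the second minimum. The dihedral angle C6-C5-C9-C7 is 180° in the transition structure. I take the central bond first, then the angle beside it. C5-C9 measures 1.51 Å at the transition state, against 1.49 Å in the first minimum and 1.49 Å in the second minimum. The angle C6-C5-C9 goes from 121° through 125° at the saddle to 121°. Then I go to the two edges of the molecule. On the edge where C6 faces C2, the closest contact at the transition state is H3···H2 at 1.91 Å. At the saddle point, where C4 meets C7, H4···O1 is down to 1.93 Å. Only this passage was computed, not the one that brings C6 past C7. Now I hold the forecast against all this. On the barrier the forecaster named 14.0 kcal/mol, which is 2.0 kcal/mol too high. The guess for the twist at the start, 68°, lay about 3° too wide.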